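`Clc1ccccc1[C:5](/[CH:3]=[CH:8]\[CH:7]=[CH2:4])=[CH2:1]`

An ortho-chlorophenyl group sits on C5, and it is the one substituent on the reacting carbon chain. Its chlorine stands on the benzene ring carbon next to the carbon attached to C5. The atoms on either side of C5 carry no further group: C1 is a methylene end, and C3 bears a single hydrogen. Along the chain, C8 and C7 also bear one hydrogen each, and C4 is the second methylene end.

The reactant `C=C/C=C\C(=C)c1ccccc1Cl`, labelled `Clc1ccccc1[C:5](/[CH:3]=[CH:8]\[CH:7]=[CH2:4])=[CH2:1]`, is therefore an open chain of six carbons, in the order C1, C5, C3, C8, C7, C4. Its three double bonds join C1 to C5, C3 to C8 and C7 to C4, and single bonds join C5 to C3 and C8 to C7. The middle double bond is drawn cis, with C5 and C7 on the same side of it.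

The reaction joins the two methylene ends of this chain: the new bond C4-C1 forms, and no bond breaks as drawn. In the same step, C5-C1 drops to a single bond, C8-C3 drops to a single bond, and C4-C7 drops to a single bond. C3-C5 rises to a double bond, and C7-C8 rises to a double bond.

The product `Clc1ccccc1C1=CC=CCC1`, labelled `Clc1ccccc1[C:5]1=[CH:3][CH:8]=[CH:7][CH2:4][CH2:1]1`, contains a six-membered carbon ring with two double bonds, and one single bond links those two double bonds. C1 and C4 are now neighbouring methylene groups of the ring. The ortho-chlorophenyl group stays on C5, now a ring carbon at one end of the diene unit and bonded to the methylene carbon C1. The chlorine keeps its place on the benzene ring, and that ring stands outside the listed bond changes.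

39 reactions that we have computed ourselves make up a card of this reaction's class: each, as drawn, a 6 pi electrocyclic ring closure, each with a path that joins its two ends; all of them start from a 2-substituted hexatriene. At ωB97M-V/def2-TZVP//B3LYP-D3(BJ)/def2-SVP in the gas phase, all energies are electronic; a barrier counts from the minimum at the reactant end of the path. The card's median barrier is 22.8 kcal/mol, and eight of ten of its barriers lie between 21.2 kcal/mol and 24.1 kcal/mol. The card's test on itself: each member is left out in turn and given the median of the others; the mean absolute error is 1.0 kcal/mol, and 90% of the estimates lie within two kcal/mol. Made without this reaction, the estimate is 22.9 kcal/mol. Calculated, the barrier is 22.3 kcal/mol. That lies inside the span of the card's middle eight tenths. The estimate is 0.6 kcal/mol too high; this miss is about as large as the card's mean error, 1.0 kcal/mol. At the saddle point, C4-C1: between 2.27 Å and 2.29 Å in eight of ten of the card's reactions, 2.28 Å by the card's estimate, 2.28 Å in the calculation. Judged by how far the bond changes have come, the transition state is central.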